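On the page stands `[H]/N=C(/C[C:3](=C)[CH:8]=O)[NH2:1]>>[H]/N=C(/C[CH:3]=C)[NH:1][CH:8]=O`. The forecaster thought at once of an intramolecular formyl transfer coupled to a hydrogen transfer. The drawn reactant bears the formyl carbon C8 on C3, and C3 also carries a doubly bonded terminal methylene group. A chain methylene carbon joins C3 to the amidine carbon, which holds N1 and an imine nitrogen, and H1 sits on N1. In the product, C8 stands on N1 as a formyl group, and C3 holds the former H1. C3-H1 forms, N1-C8 forms, N1-H1 breaks and C3-C8 breaks.

The forecaster pictured one concerted event around a tight four-center array of N1, C8, C3 and H1. It reasoned that the tether would hold the two migrating groups over each other. The forecaster argued that the lone pair on N1 should add to the carbonyl at C8, and that the new bond could begin to form while C3-C8 was still only partly stretched. Conjugation with the imine nitrogen was mistakenly expected to make N1 more nucleophilic, when in fact it draws the lone pair away and makes N1 less so. On that premise, this supposed help should lower the cost relative to a bare alkyl shift. The forecaster mistook the electron pair left on C3, really a vinylic pair orthogonal to the π bond, for an allylic one that would spread into the methylene group, and reasoned that this fragment would accept H1 from the acidic nitrogen. It argued that a four-center exchange would exact a price all the same, since the hydrogen and acyl motions would have to be synchronized. The forecaster expected C3-C8 to be stretched yet unbroken at the transition state, and C3-H1 to be partly formed. It concluded that bonding would be balanced between old and new partners, and that the transition state would be central.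

Now the calculation. Unless something else is named, an energy here is an electronic energy at B3LYP-D3(BJ)/def2-SVP in the gas phase, and a barrier is counted from the minimum at the reactant end of the path. For the step as a whole, the calculation finds a reaction energy of -6.2 kcal/mol in electronic energy between the minima at the two ends of the path at B3LYP-D3(BJ)/def2-SVP in the gas phase. The crossing costs an 82.5 kcal/mol barrier in electronic energy above the minimum at the reactant end of the path at B3LYP-D3(BJ)/def2-SVP in the gas phase. The blind forecast of 43.0 kcal/mol for the barrier in electronic energy above the minimum at the reactant end of the path at B3LYP-D3(BJ)/def2-SVP in the gas phase lies 39.5 kcal/mol under the calculated value. Along that crossing, the path runs in one stage.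

The optimised geometries show C3-C8 measuring 1.49 Å at the reactant end of the path and C3-C8 measuring 1.91 Å at the transition state. The forecast of 2.05 Å for C3-C8 is 0.14 Å longer than the calculated value and counts as a hit. The path also has C3-H1 measuring 1.10 Å at the product end of the path and C3-H1 measuring 1.40 Å at the transition state. Here, the forecast of 1.40 Å for C3-H1 is exactly the calculated value and counts as a hit. The other two bonds complete the set of changing distances, with N1-H1 measuring 1.29 Å and N1-C8 measuring 1.69 Å.

What of the electrons at this point? By bond order is meant the Wiberg bond order in the IAO basis, by charge the IAO charge. The nitrogen of the transfer shows N1 with a charge of -0.50 e at the reactant end of the path and N1 with a charge of -0.39 e at the transition state. Likewise, C3 shows C3 with a charge of -0.03 e at the reactant end of the path and C3 with a charge of -0.18 e at the transition state.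

The two bonds to the moving hydrogen appear in the saddle-point structure with N1-H1 with a bond order of 0.44 and C3-H1 with a bond order of 0.36. Along the path N1-H1 and C3-H1 change together. In terms of progress, N1-H1 has covered 52% of the way to its product bond order at the transition state, and C3-H1 has covered 38% of the way to its product bond order. The two bonds to the formyl carbon appear with C3-C8 with a bond order of 0.49 and N1-C8 with a bond order of 0.65. For this pair, C3-C8 has covered 52% of the way to its product bond order, and N1-C8 has covered 56% of the way to its product bond order. At the transition state, N1-C8 and C3-C8 are about equally far along. On average the four forming and breaking bonds stand at 49% of their change in bond order at the transition state. The blind forecast that the transition state would be central holds: this is a central transition state.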